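`CC(C)/[CH:6]=[S+:1]/[O-:9].Brc1ccc([C:3]#[CH:5])cc1`

The sulfine partner carries its reacting atoms in a row: C6 bears an isopropyl group and one hydrogen and is double-bonded to S1, and S1 bears the formal positive charge and is joined to O9, which bears the formal negative charge. The other partner is a terminal alkyne: C5 bears hydrogen, and C3 bears a para-bromophenyl group. The reaction as drawn is `CC(C)/[CH:6]=[S+:1]/[O-:9].Brc1ccc([C:3]#[CH:5])cc1>>CC(C)[C@H:6]1[S:1][O:9][C:3](c2ccc(Br)cc2)=[CH:5]1`.

As drawn, from left to right, this step is a 1,3-dipolar cycloaddition of a sulfine (a thiocarbonyl oxide) to an alkyne.

Two bonds form in this drawing. C6-C5 links the carbon bearing the isopropyl group to the hydrogen-bearing end of the alkyne, and O9-C3 links the oxygen of the sulfine to the alkyne carbon bearing the aryl group. S1 gains no new partner: it stays joined to C6 and O9 on both sides of the arrow. C6-S1 drops to a single bond, and C5-C3, a triple bond on the left, stands as a double bond on the right. The product holds a five-membered ring of sulfur, oxygen and three carbons, with the isopropyl group on its one saturated carbon and the aryl group on the carbon next to oxygen.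

In what follows, the level is B3LYP-D3(BJ)/def2-SVP in the gas phase and the energies are given in electronic energy, unless something else is named; a barrier is counted from the complex of the two partners. Here the bond orders are of Wiberg's kind, in the IAO basis.

The atoms to watch along the path are C6 and C5, and O9 and C3. 24% into the stretch of the path in which the bonds change, the electronic energy at B3LYP-D3(BJ)/def2-SVP in the gas phase stands at 17.9 kcal/mol above the complex of the two partners; C6-C5 is 2.15 Å long (bond order 0.33), O9-C3 is 2.57 Å long (0.14).

Where does the transition state lie? The transition state comes at 29% of the stretch of the path in which the bonds change. Judged by how far the bond changes have come, the transition state is early.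

How high does the path go? The climb to the transition state comes out as an 18.3 kcal/mol barrier in electronic energy above the complex of the two partners at B3LYP-D3(BJ)/def2-SVP in the gas phase. Beside it stands a 26.3 kcal/mol barrier in electronic energy above the complex of the two partners at ωB97M-V/def2-TZVP//B3LYP-D3(BJ)/def2-SVP in the gas phase.

Which of the two new bonds has come further at the transition state? At the transition state, C6-C5 is further along than O9-C3.

And do the two bonds change together or one after the other? Along the path O9-C3 lags behind C6-C5. In the calculation, C6-C5 reaches half of its change at 33% of the stretch of the path in which the bonds change, and O9-C3 reaches half of its change at 67% of that stretch. Along the path the bonds change in one stage.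

The bonds to read once more are C6-C5 and O9-C3. 98% into the stretch of the path in which the bonds change, the electronic energy at B3LYP-D3(BJ)/def2-SVP in the gas phase stands at 36.1 kcal/mol below the complex of the two partners; C6-C5 is 1.54 Å long (bond order 0.99), O9-C3 is 1.47 Å long (0.95). At 98% of that stretch the path is not yet at its end: the energy there lies 22.5 kcal/mol above the minimum at the product end of the path. The step has a -58.6 kcal/mol reaction energy in electronic energy between the minima at the two ends of the path at B3LYP-D3(BJ)/def2-SVP in the gas phase. Oxidised sulfur needs a larger basis than def2-SVP. This step's reaction energy is better taken from ωB97M-V/def2-TZVP, which on the same geometries gives -48.8 kcal/mol.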